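Read as drawn, the reactant `N[c:1]1[cH:5][cH:7][n:8][o:2]1` is a five-membered ring in which C1 bears an amino group and is joined to the ring oxygen O2 on one side and to C5 on the other. C5 carries the hydrogen H5, and its other neighbour C7 carries a hydrogen of its own and is bonded to N8, which in turn is bonded to O2 and completes the ring. The product `N[CH:1]=[C:5]=[CH:7][N:8]=[O:2]` is an open chain. Two things must happen to get there. The ring opens where C1-O2 breaks, which leaves O2 attached to N8 alone. The hydrogen H5 moves to the neighbouring carbon: C5-H5 breaks and C1-H5 forms. C5, now without a hydrogen, is drawn with a double bond to each of its two carbon neighbours, and the amino group stays on C1 throughout. The whole change is written `N[c:1]1[o:2][n:8][cH:7][cH:5]1>>N[CH:1]=[C:5]=[CH:7][N:8]=[O:2]`.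

The saddle point for this step and the minima on both sides of it were optimised at B3LYP-D3(BJ)/def2-SVP; every other level treated below is a single point on those structures. Two questions are open. How high is the barrier of a step that opens a ring and shifts a hydrogen at once? By how much does that number differ from one level to another? On conventions, what follows is electronic energy at B3LYP-D3(BJ)/def2-SVP in the gas phase wherever nothing else is named, with each barrier counted from the minimum at the reactant end of the path.

The shifts come before the barriers. For the dispersion term by itself, at B3LYP-D3(BJ)/def2-SVP, in electronic energy, the D3(BJ) dispersion term moves the barrier, counted from the minimum at the reactant end of the path, by 0.1 kcal/mol, which counts as about the same. For the next level in the series, in electronic energy in the gas phase, the change from B3LYP-D3(BJ)/def2-SVP to M06-2X/def2-TZVP//B3LYP-D3(BJ)/def2-SVP moves the barrier, counted from the minimum at the reactant end of the path, by 0.4 kcal/mol, which counts as about the same. For the remaining level, in electronic energy in the gas phase, the change from B3LYP-D3(BJ)/def2-SVP to ωB97M-V/def2-TZVP//B3LYP-D3(BJ)/def2-SVP lowers the barrier, counted from the minimum at the reactant end of the path, by 3.6 kcal/mol.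

With the shifts stated, the barriers themselves can be set out in the same order of levels: the barrier in electronic energy above the minimum at the reactant end of the path in the gas phase, always with the saddle point and the minima on both sides as optimised at B3LYP-D3(BJ)/def2-SVP, comes to 86.3 kcal/mol at B3LYP-D3(BJ)/def2-SVP, 86.3 kcal/mol at B3LYP/def2-SVP, 85.9 kcal/mol at M06-2X/def2-TZVP and 82.7 kcal/mol at ωB97M-V/def2-TZVP.

The reaction energies belong to a separate question, namely where the open chain lies relative to the ring. At the geometry's own level the calculation finds a 65.1 kcal/mol reaction energy in electronic energy between the minima at the two ends of the path at B3LYP-D3(BJ)/def2-SVP in the gas phase. Leaving the dispersion term out yields a 64.5 kcal/mol reaction energy in electronic energy between the minima at the two ends of the path at B3LYP/def2-SVP//B3LYP-D3(BJ)/def2-SVP in the gas phase. The third level in the series returns a 67.1 kcal/mol reaction energy in electronic energy between the minima at the two ends of the path at M06-2X/def2-TZVP//B3LYP-D3(BJ)/def2-SVP in the gas phase. The series closes with a 67.0 kcal/mol reaction energy in electronic energy between the minima at the two ends of the path at ωB97M-V/def2-TZVP//B3LYP-D3(BJ)/def2-SVP in the gas phase.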